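`CC[C:1](=O)[O:5]/[CH:7]=[N:6]/COC>>CC[C:1](=O)[N:6](COC)[CH:7]=[O:5]`

`CC[C:1](=O)[O:5]/[CH:7]=[N:6]/C(F)F>>CC[C:1](=O)[N:6](C(F)F)[CH:7]=[O:5]`

One class holds both reactions shown: taken from left to right as drawn, either one is a Mumm rearrangement.

Both reactions start from one framework: a propanoyl group whose carbonyl carbon C1 is bound to O5, with O5 bound in turn to the carbon C7, which bears one hydrogen and a double bond to N6. On the left-hand side of the methoxymethyl member, N6 carries a methoxymethyl group; on the left-hand side of the difluoromethyl member, it carries a difluoromethyl group. On the right-hand side of each member stands an N-substituted propanamide: N6 has three single bonds, to C1, to C7 and to the group from the left-hand side, and C7 and O5 now form a formyl group on N6. The right-hand side has the new bond N6-C1, and O5-C1 is lost. C7-O5 rises to a double bond, and C7-N6 drops to a single bond. The one group changed from member to member is the substituent on N6. On both sides it stands directly on N6, an atom whose bonds change. On the left-hand side, N6, C7 and O5 separate it from C1; on the right-hand side, it and C1 are neighbours on N6.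

One definition serves both members: right-hand side less left-hand side, taken between the reactant and the product, each at its lowest located minimum; the four numbers rest on the structures optimised at B3LYP-D3(BJ)/def2-SVP; only the level changes; the reaction energies stay electronic and in the gas phase; reaction energies are ranked with their signs, the more negative being the lower, and not ranked at 1.0 kcal/mol or less apart.

At B3LYP-D3(BJ)/def2-SVP the reaction energy of the methoxymethyl member is -19.4 kcal/mol and that of the difluoromethyl member -15.0 kcal/mol, so that the methoxymethyl member lies 4.4 kcal/mol lower.

At ωB97M-V/def2-TZVP the methoxymethyl member shows a reaction energy of -16.3 kcal/mol, the difluoromethyl member one of -10.9 kcal/mol; the two differ by 5.4 kcal/mol, with the methoxymethyl member the lower.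

Subtracting the methoxymethyl member's reaction energy from the difluoromethyl member's gives the energy of a formal exchange: the difluoromethyl member's reaction forwards, the methoxymethyl member's backwards.

Putting ωB97M-V/def2-TZVP in place of B3LYP-D3(BJ)/def2-SVP shifts the methoxymethyl member's reaction energy by +3.1 kcal/mol and the difluoromethyl member's by +4.1 kcal/mol; the difference was +4.4 kcal/mol and becomes +5.4 kcal/mol: a change of 1.0 kcal/mol.

For 141 counted pairs from 117 reactions of the class, the median shift of a reaction energy is 2.3 kcal/mol in size, the median change of a difference 0.6 kcal/mol; eight in ten differences change by 1.6 kcal/mol or less; 100 pairs can be ranked at B3LYP-D3(BJ)/def2-SVP, and at ωB97M-V/def2-TZVP the ranking is unchanged in 94, reversed in 1 and lost, as too close, in 5; this pair was itself counted for the class.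

In the case of one more pair from this class, estimate the difference at ωB97M-V/def2-TZVP by the one at B3LYP-D3(BJ)/def2-SVP; eight times out of ten the two lie within 1.6 kcal/mol; the lower member stays the lower in 94 of 100 pairs that can be ranked; a difference changes by 0.6 kcal/mol in the median, a reaction energy on its own shifts by 2.3 kcal/mol: at least twice as much; the counts compare one setting with the other and give no verdict on either level.

This pair: a change of 1.0 kcal/mol in the difference, within the 1.6 kcal/mol that covers eight pairs in ten; and the methoxymethyl member keeps the lower reaction energy from B3LYP-D3(BJ)/def2-SVP to ωB97M-V/def2-TZVP.

How often such an estimate holds was counted on some computed cases of the class; for further cases it may hold less often.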